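`C[CH:9]=[CH2:6].O[CH2:2][CH2:3][OH:8]`

Begin with the ring of six reacting atoms at the saddle point, H8, C6, C9, C2, C3 and O8, and keep these labels in front of you as you read the reaction: `C[CH:9]=[CH2:6].O[CH2:2][CH2:3][OH:8]>>[O:8]=[CH2:3].C[CH:9]([CH3:6])[CH2:2]O`. In this step a carbon-carbon bond forms, a carbon-hydrogen bond forms, a carbon-carbon bond breaks, a hydrogen-oxygen bond breaks, a carbon-oxygen single bond becomes a double bond and a carbon-carbon double bond becomes a single bond; the steps of its class, steps that start from two molecules, taken from a public data set and computed anew, all share this pattern of bonds between the same elements. Membership goes by the changing bonds and by which of them share an atom, not by what else the molecules bear; the largest member has 10 non-hydrogen atoms.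

What are you looking at on the left? One molecule is propene: C9 carries a methyl group and one hydrogen, and its double bond runs to C6, a terminal carbon with two hydrogens. The other is ethylene glycol, a chain of two carbons with a hydroxyl group at each end. C2 and C3 each bear two hydrogens, and C2 also bears one of those hydroxyl groups. The other hydroxyl group sits on C3, and it is the one you need to follow: its oxygen is O8 and its hydrogen is H8.

Now, which bonds change? O8-H8 breaks, and H8-C6 forms. C3-C2 breaks, and C2-C9 forms. C3-O8 rises to a double bond, and C9-C6 drops to a single bond.

What do you have on the right? C3 and O8 are now formaldehyde. The other product is isobutanol: C9 bears its hydrogen, its methyl group, C6 as a new methyl group holding the former H8, and C2 with its hydroxyl group.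

B3LYP-D3(BJ)/def2-SVP for energies, geometries and harmonic frequencies alike, ideal gases at 298.15 K and 1 atm each; in this class two molecules meet at the saddle point, and barriers count from the separated molecules. The Gibbs free energy of activation is the electronic barrier plus the changes in zero-point energy and thermal enthalpy, plus the entropy term, which is minus the temperature times the change in entropy. For this step the calculation gives 78.8 kcal/mol in electronic energy and 87.3 kcal/mol in free energy: its correction is +8.5 kcal/mol. Taken alone the entropy term amounts to +11.6 kcal/mol; joining two freely moving molecules into one unit at the saddle point trades translation and rotation for vibration. 67 of this class's steps give a median correction of +9.3 kcal/mol; their middle four fifths span +7.6 kcal/mol to +10.8 kcal/mol; the step told here lies inside that range. A margin of 1.7 kcal/mol around the electronic barrier plus 9.3 kcal/mol took in at least four in five of these steps: keep it for a further step. Checked on this step itself: 88.1 kcal/mol from the rule, 87.3 kcal/mol from the calculation, a distance of 0.8 kcal/mol, inside the margin. With the geometries unchanged, a better level, ωB97M-V/def2-TZVP, gives this step an electronic barrier of 91.8 kcal/mol.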